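In `C[O:1][C:6][CH2:7]C1OCCO1>>C[O:1]/[CH:6]=[CH:7]/C1OCCO1`, the left-hand structure carries a methoxy group on C6, with O1 joining C6 to the methyl group, and next to C6 stands C7, a methylene carbon that bears H7, a second hydrogen and a dioxolane ring.

As drawn, from left to right, this step is a 1,2-shift of hydrogen in a singlet carbene.

C6 is the carbene centre of the reactant: it has two neighbours, O1 and C7, and it carries no hydrogen. O1 bears the methyl group and has no further substituent. C7 has four neighbours: C6, H7, the second hydrogen and a carbon atom of the ring. That ring carbon stands between the two ring oxygens and holds one hydrogen. The five-membered ring consists of this carbon, the two oxygens and two methylene carbons. None of its atoms carries a label, and none of its bonds stands among the bonds that change.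

At H7, the bond H7-C7 breaks and the bond H7-C6 forms, which places H7 on the neighbouring carbon. The second hydrogen and the ring stay on C7. C7-C6, a single bond in the reactant, rises to a double bond. O1-C6 is drawn as a single bond on both sides, and O1 keeps its methyl group.

The product, `C[O:1]/[CH:6]=[CH:7]/C1OCCO1`, is an enol ether. What is new in it is the C7-C6 double bond, drawn with the methoxy group and the dioxolane ring trans across it. C6 now bears the former H7, and C7 now bears a single hydrogen.

Both barriers are electronic energies in the gas phase, counted from the reactant at its lowest located minimum, on geometries from B3LYP-D3(BJ)/def2-SVP.

Between B3LYP/def2-SVP and B3LYP-D3(BJ)/def2-SVP this step's barrier moves by +1.0 kcal/mol: from 21.8 kcal/mol to 22.8 kcal/mol.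

The class's own record, 117 steps computed alike: a median move of +0.3 kcal/mol, eight of ten from 0.0 kcal/mol to +1.3 kcal/mol: this step lies inside that span.

Between B3LYP/def2-SVP and B3LYP-D3(BJ)/def2-SVP the class's median move is small, +0.3 kcal/mol: on a next step of this class computed alike it is the allowance that counts: 1.0 kcal/mol around the barrier at B3LYP/def2-SVP with the median added, as in eight of ten or more of these steps.

This step's own sum, 22.1 kcal/mol, misses its barrier at B3LYP-D3(BJ)/def2-SVP by 0.7 kcal/mol: within the allowance; without the median added the miss is 1.0 kcal/mol; this step is itself among the 117 steps counted.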